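What does the step `C1C[C:5](=[CH2:4])[C:9]1=[CH2:2].CC[C:1](C)=[S:8]>>CC[C@@:1]1(C)[CH2:2][C:9]2=[C:5](CC2)[CH2:4][S:8]1` make of its two molecules, bond by bond?

As drawn, from left to right, this step is a hetero-Diels-Alder reaction of a diene with a thiocarbonyl compound.

C1 is the thiocarbonyl carbon of `CC[C:1](C)=[S:8]`; it carries a methyl group and an ethyl group and is double-bonded to S8. In `[CH2:2]=[C:9]1CC[C:5]1=[CH2:4]` the reacting ends C2 and C4 are methylene groups, C2 double-bonded to C9 and C4 double-bonded to C5. C9 and C5 are neighbouring members of a four-membered ring and are joined to each other by a single bond. The other two members of that ring are methylene groups. The product `CC[C@@:1]1(C)[CH2:2][C:9]2=[C:5](CC2)[CH2:4][S:8]1` is a single molecule: a six-membered ring of C1, C2, C9, C5, C4 and S8, which shares the edge C9-C5 with the four-membered ring. Two bonds form. The new bond C2-C1 joins one methylene end to the thiocarbonyl carbon, and the new bond C4-S8 joins the other methylene end to sulfur. C1-S8 drops to a single bond. C2-C9 drops to a single bond, and C5-C4 drops to a single bond as well. C9-C5 rises to a double bond. C1 becomes a stereocentre, drawn with one configuration, its four different substituents being the methyl group, the ethyl group, C2 and S8.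

In this class two molecules become one; the two reaction energies told here are taken between the separate, relaxed molecules of the two sides, as the product side's energy less the reactant side's; the geometries, the harmonic frequencies and the energies all come from one level, B3LYP-D3(BJ)/def2-SVP in the gas phase. The correction of this step is +4.5 kcal/mol: its reaction energy is -37.5 kcal/mol in electronic energy and -33.0 kcal/mol with zero-point energy. Zero-point energy is what vibrations hold even at absolute zero, and the correction is its change from the reactant side to the product side; where two molecules join, part of their translation and rotation turns into new vibrations, which add to the product side's zero-point energy. Taking every class together, over 30,156 computed steps in which two molecules become one, none larger than 28 non-hydrogen atoms, the corrections have their median at +4.5 kcal/mol; +3.4 kcal/mol to +5.6 kcal/mol holds four in five; for a step whose class is not counted, that gives the rule by the count of molecules: electronic reaction energy plus 4.5 kcal/mol, margin 1.1 kcal/mol. That count is mostly of cycloadditions, though, and a whole class of any kind can lie outside its margin. +3.9 kcal/mol is the median correction of 160 counted steps of this one class; four in five of them lie from +3.1 kcal/mol to +4.7 kcal/mol; this step lies inside that range. On a further step of the class the estimate of the reaction energy with zero-point energy is its electronic reaction energy plus 3.9 kcal/mol, with a margin of 0.8 kcal/mol (how far that range reaches from its median: at least four in five of the counted steps stay within that margin); neither margin says how accurate a reaction energy is at this level: each measures the spread of the correction. For this step the estimate by the count of molecules, -33.0 kcal/mol, meets the computed value to the tenth. The class's rule yields -37.5 kcal/mol plus 3.9 kcal/mol, that is -33.6 kcal/mol, and leaves 0.6 kcal/mol to the computed -33.0 kcal/mol: inside the class's margin of 0.8 kcal/mol; of the two the rule by the count of molecules lands nearer.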